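`C[C@:1]1([CH:2]=O)[CH:9]=[CH:7][CH:3]=[C:6]1c1ccc([N+](=O)[O-])cc1`

The question is how high the barrier of the step below stands, and what number each kind of energy assigns to it.

In the reactant, the saturated ring carbon C1 carries a methyl group and the formyl carbon C2. Its ring neighbour C6 carries the para-nitrophenyl ring, and C6 is doubly bonded to C3. The other ring double bond joins C9 and C7. The step as drawn is `C[C@:1]1([CH:2]=O)[CH:9]=[CH:7][CH:3]=[C:6]1c1ccc([N+](=O)[O-])cc1>>C[C:1]1=[CH:9][CH:7]=[CH:3][C@@:6]1(c1ccc([N+](=O)[O-])cc1)[CH:2]=O`.

As drawn, from left to right, this step is a [1,5]-sigmatropic shift of an acyl group around a cyclopentadiene ring.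

C2-C1 breaks and C2-C6 forms. C1-C9 and C3-C7 each rise to a double bond, while C6-C3 and C7-C9 each drop to a single bond.

From the structures one would expect the carbonyl of the migrating group to make this shift unusually easy. The forecaster reasoned that the carbonyl oxygen and its pi system could interact with the ring pi system in the transition state. The aryl ring on C6 was expected to help spread the partial charge at the ring termini, and that should lower the barrier somewhat.

For the two ends, the forecaster reasoned that the aryl ring would lose its conjugation with the diene on moving to the saturated carbon. The methyl group arriving on the double bond was expected to give back only a small stabilization. The forecaster concluded that the product should lie above the reactant.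

Now the height of the climb. Energies are given in electronic energy at ωB97M-V/def2-TZVP//B3LYP-D3(BJ)/def2-SVP in the gas phase, unless something else is named, and a barrier is counted from the reactant at its lowest located minimum. The calculation finds a 16.7 kcal/mol barrier in electronic energy above the reactant at its lowest located minimum at ωB97M-V/def2-TZVP//B3LYP-D3(BJ)/def2-SVP in the gas phase. The blind forecast of 20.0 kcal/mol for the barrier in electronic energy above the reactant at its lowest located minimum at ωB97M-V/def2-TZVP//B3LYP-D3(BJ)/def2-SVP in the gas phase lies 3.3 kcal/mol over the calculated value.

The series begins with zero-point energy, and going from electronic energy to electronic energy with zero-point energy at B3LYP-D3(BJ)/def2-SVP in the gas phase lowers the barrier, counted from the reactant at its lowest located minimum, by 1.1 kcal/mol. The corrected value is a 15.6 kcal/mol barrier in electronic energy with zero-point energy above the reactant at its lowest located minimum at ωB97M-V/def2-TZVP//B3LYP-D3(BJ)/def2-SVP in the gas phase.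

Thermal terms come next: going from electronic energy to enthalpy at B3LYP-D3(BJ)/def2-SVP in the gas phase lowers the barrier, counted from the reactant at its lowest located minimum, by 1.4 kcal/mol. The enthalpy scale has a 15.3 kcal/mol barrier in enthalpy above the reactant at its lowest located minimum at ωB97M-V/def2-TZVP//B3LYP-D3(BJ)/def2-SVP in the gas phase.

The free energy of activation is the difference in free energy between the saddle point and the reactant minimum, with the entropy term included.

On that scale the saddle point stands at a 16.1 kcal/mol barrier in free energy (harmonic, 1 atm) above the reactant at its lowest located minimum at ωB97M-V/def2-TZVP//B3LYP-D3(BJ)/def2-SVP in the gas phase. Going from electronic energy to free energy (harmonic, 1 atm) at B3LYP-D3(BJ)/def2-SVP in the gas phase moves the barrier, counted from the reactant at its lowest located minimum, by 0.6 kcal/mol, which counts as about the same. Treating the low modes after Grimme yields a 16.1 kcal/mol barrier in free energy (low modes after Grimme, 1 atm) above the reactant at its lowest located minimum at ωB97M-V/def2-TZVP//B3LYP-D3(BJ)/def2-SVP in the gas phase. The final entry, with the other standard state, is a 16.1 kcal/mol barrier in free energy (low modes after Grimme, 1 M) above the reactant at its lowest located minimum at ωB97M-V/def2-TZVP//B3LYP-D3(BJ)/def2-SVP in the gas phase.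

What remains is where the step leads. The path ends at a reaction energy of 3.8 kcal/mol in electronic energy between the minima at the two ends of the path at ωB97M-V/def2-TZVP//B3LYP-D3(BJ)/def2-SVP in the gas phase. The geometry level gives a reaction energy of 5.1 kcal/mol in electronic energy between the minima at the two ends of the path at B3LYP-D3(BJ)/def2-SVP in the gas phase. The relaxed species show a reaction energy of 3.5 kcal/mol in electronic energy between the separate, relaxed molecules of the two sides at ωB97M-V/def2-TZVP//B3LYP-D3(BJ)/def2-SVP in the gas phase. The blind forecast of 3.0 kcal/mol for the reaction energy in electronic energy between the separate, relaxed molecules of the two sides at ωB97M-V/def2-TZVP//B3LYP-D3(BJ)/def2-SVP in the gas phase lies 0.5 kcal/mol under the calculated value and counts as a hit.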